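The ring in which the bonds change holds five reacting atoms at the saddle point of the reaction `C=CC[N+:5](=[CH2:2])[O-:8].CC(=O)[C:7]#[CH:3]>>C=CC[N:5]1[CH2:2][CH:3]=[C:7](C(C)=O)[O:8]1`.

Which atoms close that ring? On the left stands a nitrone: N5 carries a formal positive charge, a double bond to the methylene carbon C2 and a single bond to O8, which carries a formal negative charge. The third substituent on N5 is an allyl group. The second partner is an alkyne with a ketone at one end: C3 bears a hydrogen, C7 bears the acetyl group, and a triple bond joins them.

Which new bonds does the drawing call for? Two bonds form. C2-C3 joins the methylene carbon to the alkyne carbon that bears the hydrogen, and O8-C7 joins the oxygen to the alkyne carbon that bears the acetyl group. The oxygen end of the nitrone therefore meets the acetyl-bearing end of the alkyne.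

What becomes of the bonds already there? C2-N5 drops to a single bond, and the triple bond C3-C7 becomes a double bond. The formal charges on N5 and O8 are gone in the product as drawn, where N5 carries three single bonds.

What does the product look like? Its ring runs from N5 through C2, C3, C7 and O8 back to N5, with one double bond, between C3 and C7. C2 keeps its two hydrogens and C3 its one. The acetyl group stands on C7, next to the ring oxygen. The allyl group stays on N5, and its carbon-carbon double bond is drawn unchanged on both sides, as is the carbonyl group of the ketone.

How high is the barrier of this step?

Each number in a solvent rests on single points at the gas-phase geometries, in electronic energy at B3LYP-D3(BJ)/def2-SVP, and is set against the gas phase; the barrier is counted from the complex of the two partners; up to 0.5 kcal/mol counts as about the same. The calculation finds a barrier of 9.9 kcal/mol in the gas phase.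

The conductor-like model raises the barrier by 0.2 kcal/mol in acetonitrile and raises it by 0.1 kcal/mol in toluene: both count as about the same as in the gas phase. SMD lowers the barrier by 0.3 kcal/mol in acetonitrile and lowers it by 0.3 kcal/mol in toluene: both count as about the same as in the gas phase. For each solvent the two continuum models, the conductor-like one and SMD, give barriers within 0.5 kcal/mol of each other.

By charge is meant the IAO charge. The labelled atoms are the methylene carbon C2, the nitrogen N5 and the oxygen O8 of the nitrone and the alkyne carbons C3 and C7; at them C2-C3 and O8-C7 form, C2-N5 drops to a single bond and the triple bond C3-C7 becomes a double bond. At the transition state the labelled atoms bear 0.23 e less charge, signs aside, than at the reactant end of the path. Take 100 steps computed alike whose labelled atoms bear over 0.10 e less charge, signs aside, at the transition state: acetonitrile in the conductor-like model lowers the barrier in 31 of them, leaves it about the same in 36 and raises it in 33; this step is among the 36 with about the same barrier; in SMD acetonitrile leaves this step's barrier about the same.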